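The forecaster could see the structures, the bonds that change, the level and the medium. It could see no number from the calculation. The step it was shown reads `c12c(snc1NC(=O)CC[N:6](CCC[CH2:1][Br:7])C)cccc2>>C1[N+:6]([CH2:1]CC1)(CCC(=O)Nc1nsc2c1cccc2)C.[Br-:7]`. The reaction is a cyclisation in which an amine drives out bromide from its own chain. Here N6-C1 forms and C1-Br7 breaks. The product holds a five-membered ring with a positive charge on its nitrogen, and bromide stands apart as an anion.

How high should the barrier be? The forecaster reasoned that a neutral molecule here becomes a separated pair of charges. It expected such charge creation to be costly in the gas phase. Bromide should offset part of that cost as a good leaving group. The tertiary amine should help as a strong nucleophile, and the primary carbon C1 should help as well. The forecaster thought that the tether would place the nitrogen close to C1. It expected a penalty from an attack angle somewhat below linear. The amide hydrogen could curl around to the departing bromine in a weak contact. The forecaster judged the net gain from that contact to be moderate, since the reactant might enjoy a similar contact.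

How long should the two changing bonds be at the saddle point? The forecaster reasoned that the charge separation would demand a late geometry. It expected C1-Br7 to be stretched clearly beyond its length in the reactant. N6-C1 should remain longer than in the product, and it should be well formed.

The source of both energies and geometries is OrbMol v2, which is a neural network potential. Barriers start from the starting minimum, as gas-phase electronic energy. How high is the climb? The calculation finds a 26.1 kcal/mol barrier. The blind forecast of 23.0 kcal/mol for the barrier ended up 3.1 kcal/mol too low. The whole step comes to a -6.7 kcal/mol reaction energy between the path's two minima, the products lying together as an ion pair. The path was traced from a single initial conformer.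

Now the two bonds at the transition state. Bond orders are of Wiberg's kind, from GFN2-xTB. The saddle point carries N6-C1 with a bond order of 0.35 in the transition structure and C1-Br7 with a bond order of 0.52.

What are the distances for the forming bond? The optimised structures give an N6-C1 separation of 1.51 Å at the product end. Next comes N6-C1 at 2.00 Å at the saddle. The forecast of 2.05 Å for N6-C1 proved 0.05 Å too long.

And the bond to bromine? The computed geometries show C1-Br7 at 1.95 Å at the path's reactant end and C1-Br7 at 2.52 Å in the transition structure. The guess of 2.60 Å for C1-Br7 turned out 0.08 Å too long. The potential was trained to match ωB97M-V/def2-TZVPD.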